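`C[C:3]([CH3:10])=[C:8](C)[CH-:1][N+:5]#[C:6]c1cccc(Cl)c1`

The bond to be made is H10-C6 and the bond to be broken is H10-C10, in the reaction `C[C:3]([CH3:10])=[C:8](C)[CH-:1][N+:5]#[C:6]c1cccc(Cl)c1>>C[C:3](=[CH2:10])/[C:8](C)=[CH:1]\[N:5]=[CH:6]\c1cccc(Cl)c1`. The step drawn here, read from left to right, is a [1,6] shift of hydrogen from a methyl group, cis to the dipole on the far carbon of the vinyl group, to the nitrile carbon of a C-vinyl nitrile ylide, giving a 2-azatriene.

Read from the drawing, H10 starts on C10, the carbon of a methyl group attached to C3, and ends on C6, the carbon that also bears the chlorophenyl ring. On the left, C1 carries a formal negative charge and N5 a formal positive one; on the right, both charges are gone. C3 and C8 share a double bond in the reactant, and in the product C3-C8 drops to a single bond. C10-C3 rises to a double bond, and C8-C1 rises to a double bond as well. The triple bond drawn between nitrogen and the ring-bearing carbon appears as a double bond in the product. The chlorophenyl ring takes part in none of the drawn changes.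

Two matters stay open at this point. How high is the barrier to carrying H10 across, and how much energy does the step release overall? And how far do those two numbers differ from level to level on unchanged structures?

The saddle point and the minima on both sides were optimised at B3LYP-D3(BJ)/def2-SVP in gas phase, and each further level is a single point on those structures. The level is B3LYP-D3(BJ)/def2-SVP in the gas phase, the energies are given in electronic energy and a barrier is counted from the reactant at its lowest located minimum, unless something else is named. The geometry's own level gives a barrier that comes to 11.4 kcal/mol above the reactant at its lowest located minimum, in electronic energy at B3LYP-D3(BJ)/def2-SVP in the gas phase. For the whole step, the calculation finds a reaction energy that comes to -25.8 kcal/mol between the reactant and the product, each at its lowest located minimum, in electronic energy at B3LYP-D3(BJ)/def2-SVP in the gas phase.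

The single points come next, starting with the one that shares the basis set of the optimisation. This single point delivers a barrier that comes to 13.2 kcal/mol above the reactant at its lowest located minimum, in electronic energy at B3LYP/def2-SVP//B3LYP-D3(BJ)/def2-SVP in the gas phase. Set against B3LYP-D3(BJ)/def2-SVP, B3LYP/def2-SVP//B3LYP-D3(BJ)/def2-SVP raises the barrier, counted from the reactant at its lowest located minimum, by 1.8 kcal/mol; both barriers are in electronic energy in the gas phase. Its counterpart for the whole step is a reaction energy that comes to -25.2 kcal/mol between the reactant and the product, each at its lowest located minimum, in electronic energy at B3LYP/def2-SVP//B3LYP-D3(BJ)/def2-SVP in the gas phase.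

Two levels remain, and they share one basis set. Taken in turn, the first of them yields a barrier that comes to 15.0 kcal/mol above the reactant at its lowest located minimum, in electronic energy at M06-2X/6-311+G(d,p)//B3LYP-D3(BJ)/def2-SVP in the gas phase. Set against B3LYP-D3(BJ)/def2-SVP, M06-2X/6-311+G(d,p)//B3LYP-D3(BJ)/def2-SVP raises the barrier, counted from the reactant at its lowest located minimum, by 3.6 kcal/mol; both barriers are in electronic energy in the gas phase. For the whole step it yields a reaction energy that comes to -28.1 kcal/mol between the reactant and the product, each at its lowest located minimum, in electronic energy at M06-2X/6-311+G(d,p)//B3LYP-D3(BJ)/def2-SVP in the gas phase.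

The last single point brings a barrier that comes to 13.3 kcal/mol above the reactant at its lowest located minimum, in electronic energy at ωB97X-D/6-311+G(d,p)//B3LYP-D3(BJ)/def2-SVP in the gas phase. Set against B3LYP-D3(BJ)/def2-SVP, ωB97X-D/6-311+G(d,p)//B3LYP-D3(BJ)/def2-SVP raises the barrier, counted from the reactant at its lowest located minimum, by 1.9 kcal/mol; both barriers are in electronic energy in the gas phase. The whole step there comes with a reaction energy that comes to -27.2 kcal/mol between the reactant and the product, each at its lowest located minimum, in electronic energy at ωB97X-D/6-311+G(d,p)//B3LYP-D3(BJ)/def2-SVP in the gas phase.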